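For the step `C[CH:1]=[N+:7]=[N-:3].C/[CH:9]=[CH:5]/C=O>>C[C@H:1]1[N:7]=[N:3][C@H:5](C=O)[C@H:9]1C`, how far along its path does the saddle point lie, and where does that stand among the steps of its class?

C1-C9 and N3-C5 have to be made: these are the two bonds that form, and no bond has to be broken outright. C1-N7 drops to a single bond, and C9-C5 drops to a single bond. N7 and N3 are joined by a double bond in the drawings on both sides. The step drawn here, read from left to right, is a 1,3-dipolar cycloaddition of a diazo compound to an alkene.

The diazo compound `C[CH:1]=[N+:7]=[N-:3]` is diazoethane. Its carbon C1 carries a methyl group and one hydrogen and is double-bonded to N7, which bears the formal positive charge. The terminal atom N3 bears the formal negative charge and has no substituent. The alkene `C/[CH:9]=[CH:5]/C=O` is an unsaturated aldehyde, drawn with a trans double bond between C9 and C5. C9 carries a methyl group and one hydrogen. C5 carries one hydrogen and the aldehyde group, whose carbonyl carbon is bonded directly to C5. The carbon-oxygen double bond of that group is drawn on both sides of the reaction and stands outside the list of bonds that change.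

The new bonds pair the two ends of the diazo unit with the two alkene carbons: C1, the methyl-bearing carbon of the diazo compound, bonds to C9, the methyl-bearing alkene carbon, and the terminal nitrogen N3 bonds to C5, the aldehyde-bearing alkene carbon. The product `C[C@H:1]1[N:7]=[N:3][C@H:5](C=O)[C@H:9]1C` holds a ring of five atoms, running C1, N7, N3, C5, C9 and back to C1, and neither nitrogen carries a formal charge in it. In this ring the two methyl-bearing carbons are neighbours, and the aldehyde-bearing carbon is bonded to a nitrogen. Each of the three ring carbons carries one hydrogen and is drawn with a defined configuration.

At the saddle point the reacting atoms form a ring of five atoms, and the aldehyde's carbonyl group there is s-cis to the reacting C9-C5 double bond.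

Energies are electronic, at B3LYP-D3(BJ)/def2-SVP in the gas phase, counted from the complex of the two partners; how far a bond has come means the share made of its change in Wiberg bond order between the path's two ends. 11.2 kcal/mol up to the saddle point, -23.2 kcal/mol from end to end of the path. The saddle point in numbers: C1-C9 2.15 Å (bond order 0.40) and N3-C5 2.51 Å (bond order 0.19). 30%: so far, on the mean, the two forming bonds have come at the saddle point; over 657 steps of the class, computed alike, the median is 34%, and the middle eight tenths run from 27% to 39%: this step lies inside that span. Up to a reaction energy of -23.3 kcal/mol, their median, these steps make up the more downhill half, with saddle points at a median of 32%; the other half at 37%: in this class the bonds have come less far at the saddle points of the more downhill steps; this step is of the less downhill half. Its class beside two others computed alike, in the order of their median reaction energies; each gives that median and the median of how far the bonds have come at the saddle points: 223 steps of the kind a 1,3-dipolar cycloaddition of a nitrone to an alkyne: -43.3 kcal/mol, 31%; this step's own class, 657 steps: -23.3 kcal/mol, 34%; 409 steps of the kind a retro-hetero-Diels-Alder loss of carbon dioxide from a 3,6-dihydro-2-pyranone to a diene: -0.4 kcal/mol, 53%. In this step's class the bonds have come within 7 points of the class's median in eight of ten or more of the steps: so much to allow for on a next step of the class; less far the more downhill that next step is. For steps of this kind the more reliable ωB97M-V/def2-TZVP puts the reaction energy about 8 kcal/mol lower than B3LYP-D3(BJ)/def2-SVP does, which would make it about -31 kcal/mol for this step. At ωB97M-V/def2-TZVP the median reaction energy for this step's class would be about -31 kcal/mol in place of -23.3 kcal/mol.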